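`C[C@@H:8]([C:5](O)=[O:4])[NH:6]N`

Let us put the bonds on the board. N6-C5 forms, C8-O4 forms, and C8-N6 breaks. The starting molecule is `C[C@@H:8]([C:5](O)=[O:4])[NH:6]N`, and what we want to reach is `C[C@H:8]1[O:4][C@@:5]1(O)[NH:6]N`.

We read the connectivity off the drawing. C8 carries a methyl group, the acid carbon C5 and the nitrogen N6, and N6 bears a terminal amino group. C5 has a hydroxyl group and the carbonyl oxygen O4. In the product N6 has left C8 and is attached to C5, while O4 bridges C5 and C8. So C8, O4 and C5 close a three-membered ring, and C5 now holds the hydroxyl group, the hydrazine nitrogen and the ring oxygen. C5-O4 drops to a single bond. The reacting atoms C8, N6, C5 and O4 form a ring of four atoms at the transition state.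

What is open? Where on the path does the transition state lie? Do the three bond changes happen side by side, or does one of them wait for the others? And how high is the climb?

We need two conventions, and we write them in the corner of the board. On the one hand, by bond order is meant the Wiberg bond order in the IAO basis, by charge the IAO charge. On the other, barriers are counted from the minimum at the reactant end of the path; unless something else is named they are given in electronic energy, in the gas phase, at B3LYP-D3(BJ)/def2-SVP.

Now we walk along the path from the reactant end. We stop at a point in the middle of the stretch and look at three things: how close N6 has come to C5, how long the distance from C8 to N6 has become, and whether O4 has any hold on C8. In the calculation, at 49% of the stretch of the path in which the bonds change the electronic energy at B3LYP-D3(BJ)/def2-SVP in the gas phase is 66.8 kcal/mol above the minimum at the reactant end of the path, with N6-C5 at 1.59 Å (bond order 0.66), C8-O4 at 2.36 Å (0.07), C8-N6 at 2.11 Å (0.54).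

The next thing to look at is the oxygen. How does the bond from O4 to C8 stand relative to the other two changes? Regarding the migrating nitrogen, along the path C8-O4 lags behind N6-C5. For the bond that C8 gives up, along the path C8-N6 changes before C8-O4.

Then comes the top of the profile, and we ask where it is. The computed path has its answer: the transition state lies at 67% of the stretch of the path in which the bonds change. The height of that point is a barrier of 77.7 kcal/mol in electronic energy above the minimum at the reactant end of the path at B3LYP-D3(BJ)/def2-SVP in the gas phase. A single-point energy on the same geometries yields a barrier of 81.9 kcal/mol in electronic energy above the minimum at the reactant end of the path at ωB97M-V/def2-TZVP//B3LYP-D3(BJ)/def2-SVP in the gas phase.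

One stop remains, on the product side of the top. There we look again at the same three distances, and above all at what O4 now shares with C8 and what is still present between C8 and N6. The calculation finds that at 75% of the stretch of the path in which the bonds change the electronic energy at B3LYP-D3(BJ)/def2-SVP in the gas phase is 74.9 kcal/mol above the minimum at the reactant end of the path, with N6-C5 at 1.47 Å (bond order 0.89), C8-O4 at 2.12 Å (0.51), C8-N6 at 2.38 Å (0.15).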